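`Br[C:2]([CH:5]=[CH2:3])=[CH2:4].C/[N:8]=[CH:9]/c1ccncc1`

Two bonds have to be made, C3-C9 and C4-N8, and the step that asks for them is `Br[C:2]([CH:5]=[CH2:3])=[CH2:4].C/[N:8]=[CH:9]/c1ccncc1>>C[N:8]1[CH2:4][C:2](Br)=[CH:5][CH2:3][C@H:9]1c1ccncc1`. What else has to change in the drawing? C9-N8 drops to a single bond, C3-C5 drops to a single bond, C2-C4 drops to a single bond, and C5-C2 rises to a double bond. The bromine stays on C2, the methyl group stays on N8, and the pyridine ring stays on C9. In the drawn product, N8, C4, C2, C5, C3 and C9 make up a six-membered ring. The step drawn here, read from left to right, is a hetero-Diels-Alder reaction of a diene with a heterodienophile. At the saddle point the reacting atoms form a ring of six atoms, and the shape is exo.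

What has to be known next is where the structures came from. The saddle point and the minima on both sides were optimised at B3LYP-D3(BJ)/def2-SVP, and each other level here is a single point on those geometries. The level is B3LYP-D3(BJ)/def2-SVP in the gas phase, the energies are given in electronic energy and a barrier is counted from the separated molecules, unless something else is named. Two questions stay open. How high is this barrier? And how far does its number differ from one level to another?

A sceptic starts with the differences. Take the one level here that changes the basis set as well. With B3LYP-D3(BJ)/def2-SVP as the reference, M06-2X/def2-TZVP//B3LYP-D3(BJ)/def2-SVP gives a barrier, counted from the separated molecules, that is 6.0 kcal/mol higher, in electronic energy in the gas phase. Does the next level shift the barrier the same way? With B3LYP-D3(BJ)/def2-SVP as the reference, PBE0-D3(BJ)/def2-SVP//B3LYP-D3(BJ)/def2-SVP gives a barrier, counted from the separated molecules, that is 1.8 kcal/mol lower, in electronic energy in the gas phase. And the remaining level, on the same basis set as the geometry's own? With B3LYP-D3(BJ)/def2-SVP as the reference, ωB97X-D/def2-SVP//B3LYP-D3(BJ)/def2-SVP gives a barrier, counted from the separated molecules, that is 3.8 kcal/mol higher, in electronic energy in the gas phase.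

A difference still leaves the values themselves to be asked for. What are they, level by level? In the calculation, one set of structures, the saddle point and the minima on both sides as optimised at B3LYP-D3(BJ)/def2-SVP, gives a barrier in electronic energy above the separated molecules in the gas phase of 13.8 kcal/mol at B3LYP-D3(BJ)/def2-SVP, 19.8 kcal/mol at M06-2X/def2-TZVP, 12.0 kcal/mol at PBE0-D3(BJ)/def2-SVP and 17.6 kcal/mol at ωB97X-D/def2-SVP.

Now the other end of the step: how much energy separates the two sides? For the step as a whole, the calculation arrives at a reaction energy of -32.2 kcal/mol between the separate, relaxed molecules of the two sides, in electronic energy at B3LYP-D3(BJ)/def2-SVP in the gas phase. Next comes a reaction energy of -32.4 kcal/mol between the separate, relaxed molecules of the two sides, in electronic energy at M06-2X/def2-TZVP//B3LYP-D3(BJ)/def2-SVP in the gas phase. Beside these stands a reaction energy of -42.1 kcal/mol between the separate, relaxed molecules of the two sides, in electronic energy at PBE0-D3(BJ)/def2-SVP//B3LYP-D3(BJ)/def2-SVP in the gas phase. The remaining entry is a reaction energy of -40.2 kcal/mol between the separate, relaxed molecules of the two sides, in electronic energy at ωB97X-D/def2-SVP//B3LYP-D3(BJ)/def2-SVP in the gas phase.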